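Question: for the endo cycloaddition of `[CH2:4]=[C:1](Cl)[CH:7]=[O:3]` to `[CH:8]1=[CH:5]OCC1`, how high is the barrier at each of the levels applied to it, and how do these values stand against the value at the level of the geometries?

The bonds change in a ring of six reacting atoms at the saddle point: C4, C1, C7 and O3 from `Cl[C:1](=[CH2:4])[CH:7]=[O:3]`, C8 and C5 from `C1C[CH:8]=[CH:5]O1`. Two bonds form. C4-C5 forms between the methylene end of the chloro-substituted partner and the ring carbon next to the ring oxygen of the other partner. O3-C8 forms between the aldehyde oxygen and the second alkene carbon. Within the four-atom chain, C4-C1 drops to a single bond, C7-O3 drops to a single bond, and C1-C7 rises to a double bond. In the cyclic partner, C5-C8 drops to a single bond. The product is `Cl[C:1]1=[CH:7][O:3][C@H:8]2CCO[C@H:5]2[CH2:4]1`, in which the new ring shares the C5-C8 edge with the ring that was already there, and chlorine stays on C1.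

The saddle point and the minima on both sides were optimised at B3LYP-D3(BJ)/def2-SVP; each other level is a single point on those geometries. How high is the barrier at each level? What reaction energy does each level give? As a convention, what follows is electronic energy at B3LYP-D3(BJ)/def2-SVP in the gas phase wherever nothing else is named, with each barrier counted from the separated molecules.

For the barriers, on the geometries optimised at B3LYP-D3(BJ)/def2-SVP, the saddle point's and those of the minima on both sides, the barrier in electronic energy above the separated molecules in the gas phase comes to 17.3 kcal/mol at B3LYP-D3(BJ)/def2-SVP, 24.8 kcal/mol at B3LYP/6-31G(d), 21.1 kcal/mol at B3LYP-D3(BJ)/def2-TZVP and 15.7 kcal/mol at PBE0-D3(BJ)/def2-SVP.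

The reaction energies come next, in the same order of levels. The geometries' own level yields a -31.8 kcal/mol reaction energy in electronic energy between the separate, relaxed molecules of the two sides at B3LYP-D3(BJ)/def2-SVP in the gas phase. The second level returns a -25.1 kcal/mol reaction energy in electronic energy between the separate, relaxed molecules of the two sides at B3LYP/6-31G(d)//B3LYP-D3(BJ)/def2-SVP in the gas phase. Next stands a -25.3 kcal/mol reaction energy in electronic energy between the separate, relaxed molecules of the two sides at B3LYP-D3(BJ)/def2-TZVP//B3LYP-D3(BJ)/def2-SVP in the gas phase. The remaining level has a -40.1 kcal/mol reaction energy in electronic energy between the separate, relaxed molecules of the two sides at PBE0-D3(BJ)/def2-SVP//B3LYP-D3(BJ)/def2-SVP in the gas phase.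

Now the shifts of the barrier against the geometries' own level. Going from B3LYP-D3(BJ)/def2-SVP to B3LYP/6-31G(d)//B3LYP-D3(BJ)/def2-SVP, in electronic energy in the gas phase, raises the barrier, counted from the separated molecules, by 7.5 kcal/mol. Going from B3LYP-D3(BJ)/def2-SVP to B3LYP-D3(BJ)/def2-TZVP//B3LYP-D3(BJ)/def2-SVP, in electronic energy in the gas phase, raises the barrier, counted from the separated molecules, by 3.8 kcal/mol. Going from B3LYP-D3(BJ)/def2-SVP to PBE0-D3(BJ)/def2-SVP//B3LYP-D3(BJ)/def2-SVP, in electronic energy in the gas phase, lowers the barrier, counted from the separated molecules, by 1.5 kcal/mol.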